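How far along is each ring bond at the transition state of this step? The step as drawn: `C[N:6]1[CH2:2][C@:8](C)(c2cccnc2)[C:3]1=O>>C[N:6]=[C:3]=O.C[C:8](c1cccnc1)=[CH2:2]`. The step drawn here, read from left to right, is a [2+2] cycloreversion of a beta-lactam to an alkene and an isocyanate.

Start with the reactant, `C[N:6]1[CH2:2][C@:8](C)(c2cccnc2)[C:3]1=O`: a four-membered ring of N6, C2, C8 and C3. N6 carries a methyl group. C2 is a plain methylene. C3 is the carbonyl carbon, bonded to N6 and C8. C8 is the quaternary centre, with a methyl group and a pyridine ring on it. Reading across to the products, C8-C3 breaks and C2-N6 breaks. C8-C2 rises to a double bond in the alkene, and N6-C3 rises to a double bond in the isocyanate. The two bonds that go lie opposite each other in the ring. Two things to settle: which of them has gone further at the saddle point, and does N6 pick up charge as it parts from C2?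

Lengths first. The optimised reactant has C8-C3 measuring 1.55 Å at the reactant end of the path and C2-N6 measuring 1.46 Å. The saddle point has C8-C3 at 1.95 Å and C2-N6 at 2.17 Å at the transition state. It carries a single imaginary frequency of 674i cm-1, and of the stretching of the two breaking bonds in the imaginary mode, C8-C3 makes up 81%.

Now the bonding, noting that charges are IAO charges and bond orders are Wiberg bond orders in the IAO basis, at B3LYP-D3(BJ)/def2-SVP. The two breaking ring bonds show a C8-C3 bond order of 0.40 at the transition state and a C2-N6 bond order of 0.26. C8-C3 has covered 55% of the way to its product bond order, and C2-N6 has covered 74% of the way to its product bond order. C2-N6 is further along than C8-C3 at the transition state. On the other pair, the calculation has a C8-C2 bond order of 1.34 at the transition state and an N6-C3 bond order of 1.56.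

And the nitrogen? The structures carry N6 with a charge of -0.18 e at the reactant end of the path and N6 with a charge of -0.39 e at the transition state.

Over the whole step, along the path the bonds change in one stage. As for position along the path, the transition state is late, and the two breaking bonds have made 64% of their change in bond order on average at the transition state.

How high is the climb, and where does it end? For these notes, energies are given in free energy (harmonic, 1 atm) at ωB97M-V/def2-TZVP//B3LYP-D3(BJ)/def2-SVP in the gas phase and a barrier is counted from the minimum at the reactant end of the path, unless something else is named. The step needs a 56.2 kcal/mol barrier in free energy (harmonic, 1 atm) above the minimum at the reactant end of the path at ωB97M-V/def2-TZVP//B3LYP-D3(BJ)/def2-SVP in the gas phase. The path closes with a 4.9 kcal/mol reaction energy in free energy (harmonic, 1 atm) between the minima at the two ends of the path at ωB97M-V/def2-TZVP//B3LYP-D3(BJ)/def2-SVP in the gas phase.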